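`C/[N:1]=[CH:5]/[CH:6]=[C:2](/c1cccnc1)[O:3][C:7](C)=O`

N1-C7 has to form and O3-C7 has to break in this reaction: `C/[N:1]=[CH:5]/[CH:6]=[C:2](/c1cccnc1)[O:3][C:7](C)=O>>C[N:1](/[CH:5]=[CH:6]\[C:2](c1cccnc1)=[O:3])[C:7](C)=O`. As drawn, from left to right, this step is a 1,5-shift of an acyl group from oxygen to nitrogen.

The molecule on the left is an imine and an enol acetate in one open chain. The imine double bond lies between N1 and C5, the enol double bond lies between C6 and C2, and O3 links C2 to C7, the carbonyl carbon of the acetyl group. The molecule on the right is a ketone and an amide in one open chain, with C2 and O3 as the ketone and N1 as the amide nitrogen.

The chain N1, C5, C6, C2, O3 has five atoms, and C7 stands at its oxygen end on the left and at its nitrogen end on the right. N1-C7 forms, a new bond between the imine nitrogen and the acetyl carbon. O3-C7 breaks, and O3 keeps C2 as its one partner. C2-O3 rises to a double bond, and C5-C6 rises to a double bond. N1-C5 drops to a single bond, and C6-C2 drops to a single bond.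

N1 bears a methyl group, and on the right it has three single bonds, to that methyl group, to C5 and to C7. C2 bears a pyridine ring. As drawn on the left, O3 and C5 stand cis across the double bond between C6 and C2. As drawn on the right, N1 and C2 stand cis across the double bond between C5 and C6.

The class is one in which one molecule becomes another; a single level serves throughout, B3LYP-D3(BJ)/def2-SVP in the gas phase, for geometries and harmonic frequencies too; a reaction energy here is the product side's energy less the reactant side's, taken between the reactant and the product, each at its lowest located minimum. The correction of this step is +1.6 kcal/mol: its reaction energy is -12.6 kcal/mol in electronic energy and -11.0 kcal/mol with zero-point energy. Every vibration keeps some energy even at absolute zero, its zero-point energy; the number of molecules stays the same, so no free motion is traded for vibration: the correction comes from vibrations that have grown stiffer or softer. Taking every class together, over 14,077 computed steps in which one molecule becomes another, none larger than 26 non-hydrogen atoms, the middle one of the corrections is 0.0 kcal/mol; four in five stay between -0.9 kcal/mol and +1.8 kcal/mol; for any such step of a class not counted here the electronic reaction energy stands as the estimate; margin 1.8 kcal/mol. In this one class 156 steps are counted: median correction +0.8 kcal/mol, four fifths of them between +0.3 kcal/mol and +1.3 kcal/mol; the step told here stands over that range. To estimate the reaction energy with zero-point energy of a further step of this class, add 0.8 kcal/mol to its electronic reaction energy and allow 0.5 kcal/mol (how far that range reaches from its median); it is the correction's spread that the margin measures: how accurate the reaction energy is at this level is another matter. Worked on this step, the rule by the count of molecules keeps -12.6 kcal/mol; computed: -11.0 kcal/mol; 1.6 kcal/mol apart, inside the count's margin of 1.8 kcal/mol. Worked with the class's median, -12.6 kcal/mol plus 0.8 kcal/mol comes to -11.8 kcal/mol, 0.8 kcal/mol from the computed -11.0 kcal/mol, outside the class's margin of 0.5 kcal/mol; on this step the class's rule is the closer of the two.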